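`CCC(=O)[C:3]#[N+:7][S-:8].COC(=O)[C:2]#[C:5]C(F)(F)F`

Start at C3. This carbon carries the propanoyl group, so a ketone carbonyl stands right next to a reacting atom. C3 is triply bonded to N7, which bears the formal positive charge, and N7 is bonded to S8, which bears the formal negative charge. In the alkyne, C2 carries the methyl ester group and C5 carries the trifluoromethyl group, so the two ends of the triple bond differ. The reaction as drawn is `CCC(=O)[C:3]#[N+:7][S-:8].COC(=O)[C:2]#[C:5]C(F)(F)F>>CCC(=O)[c:3]1[n:7][s:8][c:2](C(=O)OC)[c:5]1C(F)(F)F`. As drawn, from left to right, this step is a 1,3-dipolar cycloaddition of a nitrile sulfide to an alkyne.

The product carries a five-membered ring. The propanoyl group stays on C3, the methyl ester group on C2 and the trifluoromethyl group on C5. In the ring, C3 is joined to C5 and S8 to C2, so two new bonds form, C3-C5 and S8-C2. C3-N7 and C5-C2, each drawn as a triple bond on the left, are ring bonds on the right. The drawing thus pairs the ester end of the alkyne with sulfur and the trifluoromethyl end with the carbon that bears the propanoyl group.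

What remains open is what the path does between these two drawings. Energies and bond orders are needed for that. Unless something else is named, an energy here is an electronic energy at B3LYP-D3(BJ)/def2-SVP in the gas phase, and a barrier is counted from the complex of the two partners. By bond order is meant the Wiberg bond order in the IAO basis, by charge the IAO charge. The atoms to watch are C3 with C5 and S8 with C2. 25% into the stretch of the path in which the bonds change, the electronic energy at B3LYP-D3(BJ)/def2-SVP in the gas phase stands at 12.7 kcal/mol above the complex of the two partners; C3-C5 is 2.58 Å long (bond order 0.12), S8-C2 is 2.64 Å long (0.19).

How high is the climb on the way across? The calculation gives a 12.8 kcal/mol barrier in electronic energy above the complex of the two partners at B3LYP-D3(BJ)/def2-SVP in the gas phase. Beside it stands a 12.0 kcal/mol barrier in electronic energy above the complex of the two partners at ωB97M-V/def2-TZVP//B3LYP-D3(BJ)/def2-SVP in the gas phase.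

Where on the path does the transition state lie? The transition state comes at 29% of the stretch of the path in which the bonds change. Judged by how far the bond changes have come, the transition state is early.

In how many stages do the bonds change? Along the path the bonds change in one stage. And do S8-C2 and C3-C5 change as a pair or one after the other? Along the path S8-C2 and C3-C5 change together.

Now look again at C3-C5 and S8-C2, the two bonds of the new ring that were absent on the left. 97% into the stretch of the path in which the bonds change, the electronic energy at B3LYP-D3(BJ)/def2-SVP in the gas phase stands at 49.2 kcal/mol below the complex of the two partners; C3-C5 is 1.52 Å long (bond order 1.15), S8-C2 is 1.87 Å long (1.09). At 97% of that stretch the path is not yet at its end: the energy there lies 27.0 kcal/mol above the minimum at the product end of the path. The step comes out with a -76.2 kcal/mol reaction energy in electronic energy between the minima at the two ends of the path at B3LYP-D3(BJ)/def2-SVP in the gas phase. On the same geometries the more reliable ωB97M-V/def2-TZVP gives this step a reaction energy of -87.9 kcal/mol.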